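In `CC[N-:2]/[N+:4](C)=[N:3]/C.Cl[C:8]#[CH:5]>>CC[N:2]1[N:4](C)[N:3](C)[CH:5]=[C:8]1Cl`, an ethyl group sits on N2, a methyl group sits on N4 and a second methyl group sits on N3. On the other molecule, chlorine sits on C8 and hydrogen on C5. The three nitrogens form a chain with N4 in the middle, and N2 and N3 are its two ends. As drawn, from left to right, this step is a 1,3-dipolar cycloaddition of an azimine to an alkyne. Partner A is `CC[N-:2]/[N+:4](C)=[N:3]/C`, which bears N2, N3 and N4, and partner B is `[CH:5]#[C:8]Cl`, which bears C5 and C8. The drawing calls for two new bonds, N3-C5 and N2-C8, and no bond breaks. N3-N4 drops to a single bond, and the triple bond C5-C8 drops to a double bond. The product `CC[N:2]1[C:8](Cl)=[CH:5][N:3](C)[N:4]1C` holds a five-membered ring of N2, N4, N3, C5 and C8. For the quantities that describe these bonds below, by bond order is meant the Wiberg bond order in the IAO basis, by charge the IAO charge, at B3LYP-D3(BJ)/def2-SVP.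

The forecaster pictured N2 as a strong nucleophilic terminus and mistakenly put the full negative charge on it, though resonance shares that charge between N2 and N3. It reasoned, wrongly, that N3 would be far less nucleophilic next to the positive N4, when in fact both ends sit next to N4 and are nearly equivalent. It thought that the chlorine would leave C8 as the site most receptive to a nucleophile. The forecaster concluded that the main interaction would run from N2 into the alkyne at C8. The forecaster expected N2-C8 to be the shorter and clearly more developed bond at the transition state, and it expected N3-C5 to lag. On the barrier, the forecaster reasoned that partner A would be a reactive dipole with a high-lying occupied orbital and that partner B would be a small, slightly activated alkyne. It thought that only the loss of the dipole's delocalization and the bending of the alkyne would hold the complex back.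

The saddle point comes next, where the reacting atoms form a ring of five atoms. The optimised structure has N3-C5 at 2.16 Å and N2-C8 at 2.22 Å at the transition state. The forecast of 2.40 Å for N3-C5 is 0.24 Å longer than the calculated value. The forecast of 2.12 Å for N2-C8 is 0.10 Å shorter than the calculated value and counts as a hit. The distances to compare them with are N3-C5 measuring 1.40 Å at the product end of the path and N2-C8 measuring 1.44 Å. How far has each new bond come in bond order? N3-C5 has made 30% of its change in bond order at the transition state, and N2-C8 has made 29% of its change in bond order. On the relative progress of the two bonds, the blind forecast that N2-C8 would be further along than N3-C5 at the transition state does not hold: N3-C5 and N2-C8 are about equally far along at the transition state. Along the reaction coordinate as a whole, along the path the bonds change in one stage, and along the path N2-C8 and N3-C5 change together. The calculation assigns a synchronicity of 0.98 at the transition state. Where does this point lie between the two ends? The saddle point is early. Where does the charge go at this point? Partner A has given up 0.12 e of charge at the transition state, and partner B has taken up 0.12 e of charge at the transition state.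

How high is the climb to this point? Unless something else is named, an energy here is an electronic energy at ωB97M-V/def2-TZVP on geometries from B3LYP-D3(BJ)/def2-SVP in the gas phase, and a barrier is counted from the complex of the two partners. The calculation gives a 19.7 kcal/mol barrier in electronic energy above the complex of the two partners at ωB97M-V/def2-TZVP//B3LYP-D3(BJ)/def2-SVP in the gas phase. The blind forecast of 13.0 kcal/mol for the barrier in electronic energy above the complex of the two partners at ωB97M-V/def2-TZVP//B3LYP-D3(BJ)/def2-SVP in the gas phase lies 6.7 kcal/mol under the calculated value. What does it cost to bend each partner into shape? The 15.4 kcal/mol of electronic energy to distort partner A, the 12.4 kcal/mol of electronic energy to distort partner B and the electronic interaction energy of -14.8 kcal/mol between them add up to the barrier of 13.0 kcal/mol in electronic energy above the separated molecules at B3LYP-D3(BJ)/def2-SVP in the gas phase. Where does the step end? It ends with a -51.0 kcal/mol reaction energy in electronic energy between the minima at the two ends of the path at ωB97M-V/def2-TZVP//B3LYP-D3(BJ)/def2-SVP in the gas phase.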